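Read the groups at the reacting atoms straight off the drawing: `Clc1ccc([C:3]#[N+:2][S-:7])cc1.CC(C)(C)[C:1]#[CH:9]>>CC(C)(C)[c:1]1[s:7][n:2][c:3](-c2ccc(Cl)cc2)[cH:9]1`. As drawn, from left to right, this step is a 1,3-dipolar cycloaddition of a nitrile sulfide to an alkyne.

What sits on C3? A phenyl ring, and that ring carries a chlorine on the carbon opposite the point of attachment. You see a triple bond from C3 to N2 and a single bond from N2 to S7, and S7 ends the chain. That gives a chain of three atoms, C3, N2 and S7, with a formal positive charge on N2 and a formal negative charge on S7. S7 bears nothing beyond N2.

Now the partner. What sits on C1? A tert-butyl group, attached through its central carbon, which bears three methyl groups and no hydrogen. C9, the other end of the triple bond, bears one hydrogen and nothing else. One end of the alkyne therefore carries the tert-butyl group, and the other end carries a hydrogen.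

Which bonds change? Follow the labels across the arrow. Two bonds form. C3-C9 joins the carbon with the chlorophenyl group to the carbon with the hydrogen, and S7-C1 joins the sulfur to the carbon with the tert-butyl group. Each end of the three-atom chain now has a bond to one end of the alkyne. C3-N2 and C9-C1 are each a triple bond on the left and a ring bond on the right. The nitrogen-sulfur link stays in place, and no atom leaves either molecule.

What is new in the product? A five-membered ring, closed by those two new bonds, in which the tert-butyl group stands on C1, next to S7, the chlorophenyl group stands on C3, and C9, with its hydrogen, lies between C3 and C1.

B3LYP-D3(BJ)/def2-SVP for energies, geometries and harmonic frequencies alike, ideal gases at 298.15 K and 1 atm each; in this class two molecules meet at the saddle point, and barriers count from the separated molecules. The Gibbs free energy of activation is the electronic barrier plus the changes in zero-point energy and thermal enthalpy, plus the entropy term, which is minus the temperature times the change in entropy. This reaction's barrier: 6.4 kcal/mol in electronic energy, 18.2 kcal/mol in free energy; the correction is +11.8 kcal/mol. By itself the entropy term is +11.5 kcal/mol: two molecules that moved freely are one unit at the saddle point, and that motion is now vibration. Four in five of 337 counted reactions of the class show a correction from +10.6 kcal/mol to +13.8 kcal/mol, median +12.0 kcal/mol; here it lies inside that range. What to try on a further reaction of the class: add 12.0 kcal/mol, allow a margin of 1.8 kcal/mol; at least four cases in five stayed inside that. For this reaction the sum is 18.4 kcal/mol, the computed barrier 18.2 kcal/mol: a gap of 0.2 kcal/mol, inside the margin.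

How often such an estimate holds was counted on some computed cases of the class; for further cases it may hold less often.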